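Start with the drawing itself, and take nothing in it for granted: `CC[N+:4]([CH-:2][CH:1]=[CH2:3])=[CH2:7]>>CC[N:4]1[CH:2]=[CH:1][CH2:3][CH2:7]1`. On the left, N4 carries an ethyl group and a positive formal charge, and it is doubly bonded to the methylene end C7. The other carbon on N4 is C2, which carries one hydrogen and the negative formal charge. C2 is joined to C1, and C1 is doubly bonded to a second methylene end, C3. So the vinyl group sits on C2, and the two methylene ends, C3 and C7, are the atoms that have to join. The right side shows a neutral ring of five atoms with the ethyl group on its nitrogen. The drawing has one new bond, C7-C3, which forms between those two ends. In the same drawing C2-C1 rises to a double bond, while N4-C7 drops to a single bond and C1-C3 drops to a single bond.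

The step drawn here, read from left to right, is a 1,5-electrocyclisation of a C-vinyl azomethine ylide.

The energies and bond orders need their terms stated. Barriers are counted from the minimum at the reactant end of the path; unless something else is named they are given in electronic energy, in the gas phase, at B3LYP-D3(BJ)/def2-SVP. Charges are IAO charges and bond orders are Wiberg bond orders in the IAO basis. The path has a single stage.

How far apart do C7 and C3 stand on the climb, and how high is the energy at that point? At 24% of the stretch of the path in which the bonds change the electronic energy at B3LYP-D3(BJ)/def2-SVP in the gas phase is 10.7 kcal/mol above the minimum at the reactant end of the path, with C7-C3 at 2.57 Å (bond order 0.35). Where, then, does the transition state lie? The transition state lies at 36% of the stretch of the path in which the bonds change. How high does it stand, and does a second method tell the same tale? The calculation gives a barrier of 11.7 kcal/mol in electronic energy above the minimum at the reactant end of the path at B3LYP-D3(BJ)/def2-SVP in the gas phase, set beside a barrier of 10.3 kcal/mol in electronic energy above the minimum at the reactant end of the path at ωB97M-V/def2-TZVP//B3LYP-D3(BJ)/def2-SVP in the gas phase. How far has the bond change come at that saddle, judged by the bonds themselves? Judged by how far the bond change has come at the transition state, 33% (under 40% early, over 60% late), the transition state is early; the per cent of the stretch says where it lies on the way, which is another measure. At what point of the stretch is C7-C3 midway? C7-C3 is half changed at 48% of the stretch of the path in which the bonds change. Is C7-C3 a real bond by the close of the stretch? At 98% of the stretch of the path in which the bonds change the electronic energy at B3LYP-D3(BJ)/def2-SVP in the gas phase is 24.3 kcal/mol below the minimum at the reactant end of the path, with C7-C3 at 1.74 Å (bond order 0.96).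

At 98% of that stretch the path is not yet at its end: the energy there lies 10.8 kcal/mol above the minimum at the product end of the path. The step as a whole has a reaction energy in electronic energy between the minima at the two ends of the path at B3LYP-D3(BJ)/def2-SVP in the gas phase that comes to -35.1 kcal/mol.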